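Bonds to make and break, read off `[NH:9]=[CH2:4].C#[C:3][CH:2](C)[NH2:8]>>[H]/[N:8]=[CH:2]\C.C#[C:3][CH2:4][NH2:9]`: C4-C3 and N9-H8 form, C3-C2 and H8-N8 break. A class means here the same pattern of bonds that form, break or change their order, between the same elements; its members are steps of two public data sets, computed anew.

Now the partners. One is methanimine, `[CH2:4]=[NH:9]`: C4 is a methylene carbon with a double bond to N9, and N9 carries one hydrogen. The other is an open-chain amine, `C#[C:3][CH:2](C)[NH2:8]`. C2 is its branch point and bears a hydrogen, a methyl group, the amino nitrogen N8 and C3, the inner carbon of a terminal alkyne. N8 carries two hydrogens, and H8 is one of them. Both molecules are neutral as drawn, with no formal charge on any atom.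

Read as a swap, the step hands two things across. The whole ethynyl group, triple bond intact, passes from C2 to C4, and H8 passes from N8 to N9. C2-N8 rises to a double bond. C4-N9 drops to a single bond. Note for later: at the saddle point the reacting atoms form a ring of six atoms, namely C4, C3, C2, N8, H8 and N9. The methyl group and the hydrogen on C2 stay put, as do the two hydrogens on C4.

What comes out is two separate molecules. In ethanimine, `[H]/[N:8]=[CH:2]\C`, C2 now has its double bond to N8, which keeps one hydrogen. In the other product, `C#[C:3][CH2:4][NH2:9]`, C4 is a methylene linking the ethynyl group to an amino nitrogen, N9, with two hydrogens.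

On geometries from B3LYP-D3(BJ)/def2-SVP throughout: electronic energies in the gas phase, with barriers from the separated molecules. -4.9 kcal/mol: by so much this step's barrier moves from B3LYP/def2-SVP, 43.8 kcal/mol, to B3LYP-D3(BJ)/def2-SVP, 38.9 kcal/mol. The class's own record, 88 steps computed alike: a median move of -7.2 kcal/mol, eight of ten from -8.4 kcal/mol to -5.7 kcal/mol: this step lies over the upper end of that span. What to allow for on a next step of this class computed alike: 1.5 kcal/mol around the barrier at B3LYP/def2-SVP with the class's median added, as in eight of ten or more of these steps. On this step itself 43.8 kcal/mol with the median added gives 36.6 kcal/mol, 2.3 kcal/mol from the 38.9 kcal/mol at B3LYP-D3(BJ)/def2-SVP: outside that allowance; taken as it is, the barrier at B3LYP/def2-SVP misses that at B3LYP-D3(BJ)/def2-SVP by 4.9 kcal/mol; this step is itself among the 88 steps counted. With the geometries unchanged, a better level, ωB97M-V/def2-TZVP, gives this step a barrier of 53.3 kcal/mol.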